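The step as drawn is `[H]/N=[CH:1]/[C:5](C)=[C:8](/C)[O:2]N>>C[C:8]#[C:5]C.[H]/N=[CH:1]/[O:2]N`. The class of this step gathers steps that start from one molecule, drawn from a public data set and recomputed alike, in each of which, as here, a carbon-oxygen bond forms, a carbon-carbon bond breaks, a carbon-oxygen bond breaks and a carbon-carbon double bond becomes a triple bond. The sorting looks at the changing bonds and at which of them share an atom, at nothing beyond in the molecule; the members hold up to 10 non-hydrogen atoms. C1 carries one hydrogen and a doubly bonded imino nitrogen, which itself bears a hydrogen, and its remaining bond runs to C5. C5 carries a methyl group and is doubly bonded to C8. C8 carries another methyl group and is singly bonded to O2. O2 is in turn singly bonded to the nitrogen of an amino group. The reactant `[H]/N=[CH:1]/[C:5](C)=[C:8](/C)[O:2]N` is an open chain with an imino group at one end and an aminooxy group at the other, and the atoms C1, C5, C8 and O2 stand in a row along it. One bond forms and two break: C1-O2 forms between the two ends of that row, C5-C1 breaks and C8-O2 breaks. C8-C5 rises to a triple bond. At the saddle point the reacting atoms form a ring of four atoms. The products are `C[C:8]#[C:5]C`, with its new triple bond between C5 and C8, and `[H]/N=[CH:1]/[O:2]N`, in which C1 now bears O2 in place of C5. The geometries come from B3LYP-D3(BJ)/def2-SVP; the barriers, electronic energies in the gas phase, count from the minimum at the reactant end of the path. This step's barrier is 90.2 kcal/mol at M06-2X/def2-TZVP and 88.6 kcal/mol at ωB97M-V/def2-TZVP: it moves by -1.6 kcal/mol. The class's own record, 87 steps computed alike: a median move of -2.3 kcal/mol, eight of ten from -3.5 kcal/mol to -1.5 kcal/mol: this step lies inside that span. For a next step of this class computed alike, add the class's median to its barrier at M06-2X/def2-TZVP and allow 1.2 kcal/mol either way for the barrier at ωB97M-V/def2-TZVP: of the steps counted, eight of ten or more bear that out. Taken as it is, this step's barrier at M06-2X/def2-TZVP misses the one at ωB97M-V/def2-TZVP by 1.6 kcal/mol; the sum with the median, 87.9 kcal/mol, is 0.7 kcal/mol off, within the allowance. This step is one of the 87 steps counted.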